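`O=[C:3]1[O:1][CH2:8][CH:4]=[CH:6][C@H:9]1Cc1ccccc1`

Take the bonds C9-C3 and C8-O1 in this reaction: `O=[C:3]1[O:1][CH2:8][CH:4]=[CH:6][C@H:9]1Cc1ccccc1>>O=[C:3]=[O:1].c1ccc(C/[CH:9]=[CH:6]\[CH:4]=[CH2:8])cc1`. The step drawn here, read from left to right, is a retro-hetero-Diels-Alder loss of carbon dioxide from a 3,6-dihydro-2-pyranone to a diene. What is the reactant? It is a ring of six atoms, in the sequence C3, O1, C8, C4, C6, C9. C3 is the carbonyl carbon of a cyclic ester: it carries a doubly bonded oxygen and the ring oxygen O1. C8 is a methylene carbon between O1 and C4. C4 and C6 each carry one hydrogen and share the double bond of the ring. C9 carries one hydrogen and a benzyl group, and it is the one stereocentre of the molecule. What has to change? You break C9-C3 and C8-O1, and the ring comes apart into two molecules. O1-C3 rises to a double bond in carbon dioxide. In the diene, C9-C6 and C4-C8 each rise to a double bond, and C6-C4 drops to a single bond. What stands at the ends of the diene? C8 is a terminal methylene carbon, and C9 keeps its benzyl group on a double bond drawn cis. Every structure stays as optimised in the gas phase; a solvent model changes the energy alone; one level serves throughout, B3LYP-D3(BJ)/def2-SVP, and the energies are electronic; as its zero a barrier has the reactant at its lowest located minimum. From the gas phase to a conductor-like polarizable continuum model of toluene this step's barrier goes from 44.9 kcal/mol to 43.9 kcal/mol, a shift of -1.0 kcal/mol with the change of medium. Taking the 493 counted steps of the class together, the shifts centre on a median of -1.2 kcal/mol, with eight of ten inside -2.2 kcal/mol to -0.4 kcal/mol; this step is one of the counted; it lies within that span. For a further step that belongs to this class, take 1.2 kcal/mol off the value in the gas phase, and the result estimates that step's barrier in the conductor-like model of toluene, the margin being 1.0 kcal/mol (so far does the span reach from its median); the margin speaks of the shift alone and leaves open whether the continuum model is right; with 1.0 kcal/mol of margin on 1.2 kcal/mol, eight cases of ten share the sign of the shift, while its size runs from -2.2 kcal/mol to -0.4 kcal/mol. With this step's own numbers the rule reads 44.9 kcal/mol less 1.2 kcal/mol, or 43.7 kcal/mol, beside 43.9 kcal/mol computed in the conductor-like model of toluene; the two lie 0.2 kcal/mol apart, inside the margin; the barrier in the gas phase, left as it is, lies 1.0 kcal/mol from the value computed in the conductor-like model of toluene.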